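`O=[C:3]1[CH:5]=[CH:7][C@@:4]1(F)c1ccco1`

Notes to self, ring-opening case. C4 carries two groups, a fluorine and a furyl group joined through the furan carbon next to the ring oxygen. Its ring neighbour C3 is the carbonyl carbon, and C7 is a vinyl CH on the other side. C7 is double-bonded to C5, the second vinyl CH, and C5 is joined to C3. The ring as drawn has four carbons.

The step as drawn: `O=[C:3]1[CH:5]=[CH:7][C@@:4]1(F)c1ccco1>>O=[C:3]=[CH:5]/[CH:7]=[C:4](\F)c1ccco1`.

As drawn, from left to right, this step is an electrocyclic ring opening of a cyclobutenone to a vinylketene.

Reading across the arrow, C3-C4 breaks, C3-C5 rises to a double bond, C7-C4 rises to a double bond and C5-C7 drops to a single bond. The fluorine and the furyl group stay on C4, and no atom is lost or gained.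

The forecaster reasoned that the price of the opening would be the stretching of the sigma bond before allyl-type conjugation could pay anything back. It mistakenly took fluorine to rotate outward, though the drawn Z product requires it to rotate inward, and reasoned from this that fluorine would lower the barrier through its lone pairs acting on the breaking sigma orbital. The furyl group should stabilise the partial radical or cationic character developing on C4, and the carbonyl should do the same at its end. The forecaster concluded that these effects would bring the barrier below that of a plain cyclobutenone.

For the energy of the whole step, the forecaster reasoned that opening the four-membered ring would pay but that a cumulated ketene would be less stable than a carbonyl. The parent opening should then come out close to thermoneutral or slightly uphill. The forecaster expected extended conjugation and a well stabilised vinyl fluoride to tip this product downhill.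

What does the barrier mean here? The level is ωB97M-V/def2-TZVP//B3LYP-D3(BJ)/def2-SVP in the gas phase and the energies are given in electronic energy, unless something else is named; a barrier is counted from the minimum at the reactant end of the path. The calculation assigns the saddle point a barrier of 32.5 kcal/mol in electronic energy above the minimum at the reactant end of the path at ωB97M-V/def2-TZVP//B3LYP-D3(BJ)/def2-SVP in the gas phase. On the height, the blind forecast of 26.0 kcal/mol for the barrier in electronic energy above the minimum at the reactant end of the path at ωB97M-V/def2-TZVP//B3LYP-D3(BJ)/def2-SVP in the gas phase was 6.5 kcal/mol too low.

Now the same saddle point under other levels. Keeping the structures of the saddle point and of the minima on both sides as B3LYP-D3(BJ)/def2-SVP gave them, the barrier in electronic energy above the minimum at the reactant end of the path in the gas phase is 26.5 kcal/mol at B3LYP-D3(BJ)/def2-SVP, 31.1 kcal/mol at M06-2X/6-311+G(d,p), 32.8 kcal/mol at ωB97X-D/6-311+G(d,p), 32.2 kcal/mol at ωB97X-D/def2-TZVP and 32.5 kcal/mol at ωB97M-V/def2-TZVP. Each of the next three shifts starts from the level that made the geometries. Going from B3LYP-D3(BJ)/def2-SVP to M06-2X/6-311+G(d,p)//B3LYP-D3(BJ)/def2-SVP, in electronic energy in the gas phase, raises the barrier, counted from the minimum at the reactant end of the path, by 4.6 kcal/mol. Next, going from B3LYP-D3(BJ)/def2-SVP to ωB97X-D/6-311+G(d,p)//B3LYP-D3(BJ)/def2-SVP, in electronic energy in the gas phase, raises the barrier, counted from the minimum at the reactant end of the path, by 6.3 kcal/mol. And going from B3LYP-D3(BJ)/def2-SVP to ωB97X-D/def2-TZVP//B3LYP-D3(BJ)/def2-SVP, in electronic energy in the gas phase, raises the barrier, counted from the minimum at the reactant end of the path, by 5.6 kcal/mol.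

Last come the continuum solvents, two media with two models each. Going from the gas phase to a conductor-like polarizable continuum model of acetonitrile at B3LYP-D3(BJ)/def2-SVP, in electronic energy, raises the barrier, counted from the minimum at the reactant end of the path, by 1.3 kcal/mol. With the second model, going from the gas phase to the SMD (solvation model based on density) continuum model of acetonitrile at B3LYP-D3(BJ)/def2-SVP, in electronic energy, raises the barrier, counted from the minimum at the reactant end of the path, by 1.6 kcal/mol. Changing the solvent, going from the gas phase to a conductor-like polarizable continuum model of toluene at B3LYP-D3(BJ)/def2-SVP, in electronic energy, moves the barrier, counted from the minimum at the reactant end of the path, by 0.7 kcal/mol, which counts as about the same. Its second model completes the set: going from the gas phase to the SMD (solvation model based on density) continuum model of toluene at B3LYP-D3(BJ)/def2-SVP, in electronic energy, raises the barrier, counted from the minimum at the reactant end of the path, by 1.1 kcal/mol.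

That leaves where the step leads. The opening ends on a -8.6 kcal/mol reaction energy in electronic energy between the minima at the two ends of the path at ωB97M-V/def2-TZVP//B3LYP-D3(BJ)/def2-SVP in the gas phase. The step also carries a -14.9 kcal/mol reaction energy in electronic energy between the minima at the two ends of the path at B3LYP-D3(BJ)/def2-SVP in the gas phase. The blind forecast of -3.0 kcal/mol for the reaction energy in electronic energy between the minima at the two ends of the path at ωB97M-V/def2-TZVP//B3LYP-D3(BJ)/def2-SVP in the gas phase was 5.6 kcal/mol too high.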